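Study notes on one step, starting from the drawing: `Fc1cc(F)cc(/[CH:3]=[CH:5]/[CH2:8][N:7]=[N+:2]=[N-:6])c1>>Fc1cc(F)cc([C@@H:3]([N:6]=[N+:2]=[N-:7])[CH:5]=[CH2:8])c1`.

On the left, the aryl ring sits on C3 and carries two fluorines, each meta to the ring carbon bonded to C3. C3 is an alkene carbon, joined to C5 by a double bond drawn trans. Next to C5 stands the methylene carbon C8, and C8 holds the azide through N7. Within the azide, N2 is the central nitrogen and N6 the terminal one, with the formal minus charge drawn on N6.

As drawn, from left to right, this step is a [3,3]-sigmatropic shift of an allylic azide (Winstein rearrangement).

The reactant is an allylic azide with its azide on a methylene carbon. The product is an isomer, also an allylic azide, with its azide on the carbon that bears the aryl ring and with a terminal alkene. The atoms C3, C5, C8, N7, N2 and N6 make up one chain in the reactant, and its two end atoms are the pair that get bonded. On the product side, N6-C3 forms and N7-C8 breaks. C5-C3 drops to a single bond, and C8-C5 rises to a double bond. N6 is now the nitrogen bonded to carbon, and N7 is the terminal nitrogen, with the formal minus charge drawn on it. C3 is a stereocentre in the product, drawn as one configuration.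

In this class one molecule becomes another; energies, geometries and harmonic frequencies alike come from B3LYP-D3(BJ)/def2-SVP, gas phase; for both reaction energies the reactant side's energy is taken off the product side's: a difference between the reactant and the product, each at its lowest located minimum. For this step the calculation gives a reaction energy of 4.2 kcal/mol in electronic energy and of 3.7 kcal/mol with zero-point energy: its correction is -0.5 kcal/mol. Every vibration keeps some energy even at absolute zero, its zero-point energy; as many molecules leave as entered, and what changes is how stiff the vibrations are. Class aside, over 14,077 computed steps in which one molecule becomes another, none larger than 26 non-hydrogen atoms, the corrections centre on a median of 0.0 kcal/mol, with four in five between -0.9 kcal/mol and +1.8 kcal/mol; so a step of no known class is estimated by its electronic reaction energy unchanged, with 1.8 kcal/mol as the margin. In this class by itself 108 steps are counted: a median correction of -0.5 kcal/mol, with four in five from -0.9 kcal/mol to -0.3 kcal/mol; the step told here stands inside that range. With the class known, take 0.5 kcal/mol off a further step's electronic reaction energy to get the one with zero-point energy, with a margin of 0.4 kcal/mol (how far that range reaches from its median); it is the correction's spread that the margin measures: how accurate the reaction energy is at this level is another matter. Here the rule by the count of molecules leaves 4.2 kcal/mol as it stands, and the calculation gives 3.7 kcal/mol: a gap of 0.5 kcal/mol, inside that rule's margin of 1.8 kcal/mol. With the class's median, 4.2 kcal/mol less 0.5 kcal/mol, the estimate for this step, 3.7 kcal/mol, meets the computed value to the tenth; the nearer estimate is the class's.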